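Student: How high is the barrier for `O[c:9]1[o:5]o[c:1]1[OH:4]>>O[C:9]([OH:4])=[C:1]1O[O:5]1`, and how close did a forecast from the structures alone come?

Tutor: Let us begin with what the forecaster could see and what it could not. It saw the two structures and the list of bonds that change, and it saw no number from the calculation. The answer comes in two parts: what was reasoned from the drawing, then what the calculation gives.

Read the drawing from the left. Four atoms make the ring: C1, C9, O5 and a second oxygen bonded to O5. C1 and C9 are bonded to each other, each carries a hydroxyl group, and the hydroxyl oxygen on C1 is O4. On the right, C9 carries two hydroxyl groups, one of them through O4, and is double bonded to C1. C1 stands in a three-membered ring with O5 and the second oxygen. Two bonds form, C9-O4 and C1-O5, and two break, C1-O4 and C9-O5.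

With that picture in mind, let us walk through the reasoning. The forecaster pictured both migrating oxygens bridging C1 and C9 in the transition state. It reasoned that bridging oxygens would bind poorly. It thought the hydroxyl groups would help the carbons a little but could not pay for two bonds breaking at once. The forecaster judged the product to be less delocalized than the reactant, so the step should be endothermic and the transition state should be late. The forming bonds should then already be short. The forecaster argued that O5 started close to C1 on the diagonal of the ring, so C1-O5 should be further advanced than C9-O4. From this the forecaster inferred a figure for the barrier, a length for C9-O4 and a length for C1-O5.

Now leave the reasoning and turn to the calculation, one quantity at a time, with the energies to start. One convention comes ahead of them: the level is ωB97M-V/def2-TZVP//B3LYP-D3(BJ)/def2-SVP in the gas phase and the energies are given in electronic energy, unless something else is named; a barrier is counted from the minimum at the reactant end of the path. The energy to look at to begin with is a reaction energy of 7.6 kcal/mol in electronic energy between the minima at the two ends of the path at ωB97M-V/def2-TZVP//B3LYP-D3(BJ)/def2-SVP in the gas phase. The step itself demands a barrier of 92.3 kcal/mol in electronic energy above the minimum at the reactant end of the path at ωB97M-V/def2-TZVP//B3LYP-D3(BJ)/def2-SVP in the gas phase. The blind forecast of 52.0 kcal/mol for the barrier in electronic energy above the minimum at the reactant end of the path at ωB97M-V/def2-TZVP//B3LYP-D3(BJ)/def2-SVP in the gas phase came out 40.3 kcal/mol too low. The calculation also returns a single imaginary frequency of 744i cm-1, and the path runs in one stage.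

Now for the geometry of the transition state, beginning with the two forming bonds. The optimised structure has C9-O4 measuring 1.76 Å at the transition state. The forecast of 1.95 Å for C9-O4 came out 0.19 Å too long. The other new bond appears as C1-O5 measuring 1.92 Å. The forecast of 1.78 Å for C1-O5 came out 0.14 Å too short, which counts as a hit.

The two breaking bonds are next. They begin with C1-O4 measuring 1.33 Å at the reactant end of the path and C9-O5 measuring 1.41 Å. Then come C1-O4 measuring 1.67 Å at the transition state and C9-O5 measuring 2.77 Å.

To say how far each bond has come, we need one more convention: by bond order is meant the Wiberg bond order in the IAO basis, by charge the IAO charge, at B3LYP-D3(BJ)/def2-SVP. Among the forming bonds, C9-O4 has made 46% of its change in bond order at the transition state, and C1-O5 has made 16% of its change in bond order. The blind forecast that C1-O5 would be further advanced than C9-O4 does not hold. On the breaking side, C1-O4 has made 55% of its change in bond order, and C9-O5 has made 107% of its change in bond order. On the sequence, along the path C9-O5 changes before C1-O4, and along the path C9-O4 lags behind C9-O5. The vibration tells its own part: of the stretching of the four forming and breaking bonds in the imaginary mode, C1-O4 makes up 42%. The calculation assigns a synchronicity of 0.69 at the transition state. The four forming and breaking bonds have made 56% of their change in bond order on average at the transition state. The blind forecast that the transition state would be late does not hold: the transition state is central.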